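`C[Si](C)(C)[N:4]=[N+:1]=[N-:3].C/[CH:2]=[CH:7]\C=O`

Which parts of the transition state of this azide cycloaddition respond when the group on N4 is exchanged, trimethylsilyl for 4-nitrophenyl?

The trimethylsilyl member is drawn as `C[Si](C)(C)[N:4]=[N+:1]=[N-:3].C/[CH:2]=[CH:7]\C=O>>C[Si](C)(C)[N:4]1[N:1]=[N:3][C@@H:2](C)[C@H:7]1C=O`. The 4-nitrophenyl member is drawn as `O=[N+]([O-])c1ccc([N:4]=[N+:1]=[N-:3])cc1.C/[CH:2]=[CH:7]\C=O>>C[C@H:2]1[N:3]=[N:1][N:4](c2ccc([N+](=O)[O-])cc2)[C@H:7]1C=O`, with the same partner, `C/[CH:2]=[CH:7]\C=O`. In each, the azide chain N4, N1, N3 meets the double bond C7-C2: two bonds form, N4-C7 and N3-C2, and a five-membered ring closes from N4, N1, N3, C2 and C7. C7 carries the carbonyl group, and C2 carries the methyl group. The varied group sits directly on N4, an atom that gains a bond, while N3 stands at the opposite end of the azide chain.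

This leaves several questions open. What happens to the barrier? How long is N4-C7 at each transition state, and does N3-C2 change with it? What charge sits on N4 and on N3? Where does each step end?

Unless something else is named, barriers are counted from the separated molecules and given in electronic energy, in the gas phase, at ωB97M-V/def2-TZVP//B3LYP-D3(BJ)/def2-SVP. With the exchange on N4, from the trimethylsilyl member to the 4-nitrophenyl member the barrier in electronic energy above the separated molecules at ωB97M-V/def2-TZVP//B3LYP-D3(BJ)/def2-SVP in the gas phase goes down by 1.4 kcal/mol, from 20.2 kcal/mol to 18.8 kcal/mol.

By bond order is meant the Wiberg bond order in the IAO basis, by charge the IAO charge, at B3LYP-D3(BJ)/def2-SVP. The bond on the changed atom is N4-C7. In the optimised structures, N4-C7 at the transition state of the trimethylsilyl member, 2.11 Å, is shorter than that bond at the transition state of the 4-nitrophenyl member, 2.19 Å.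

What of N3-C2, at the far end of the chain? Within each member the two forming bonds can be set side by side: N4-C7 at the transition state of the trimethylsilyl member, 2.11 Å, is longer than N3-C2, 1.99 Å, and N4-C7 at the transition state of the 4-nitrophenyl member, 2.19 Å, is longer than N3-C2, 1.99 Å. Across the pair, the two members are about the same in the N3-C2 distance, the charge on C7 and the charge on C2, all at the transition state.

The charges come next. On the atom that carries the group, the calculation finds that the charge on N4 at the transition state of the 4-nitrophenyl member, -0.16 e, is more positive than that at the transition state of the trimethylsilyl member, -0.40 e. At the opposite end of the chain, the charge on N3 at the transition state of the 4-nitrophenyl member, -0.15 e, is more positive than that at the transition state of the trimethylsilyl member, -0.21 e. Placed along the path, the transition state of the trimethylsilyl member is central, while the transition state of the 4-nitrophenyl member is early.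

Where each step ends is a separate matter: for the computed products, the reaction energy in electronic energy between the separate, relaxed molecules of the two sides at ωB97M-V/def2-TZVP//B3LYP-D3(BJ)/def2-SVP in the gas phase for the trimethylsilyl member, -22.7 kcal/mol, is higher than that for the 4-nitrophenyl member, -29.4 kcal/mol.

Does the N4-C7 distance at the transition state go along with the barrier here?

In this pair the lower barrier in electronic energy above the separated molecules at ωB97M-V/def2-TZVP//B3LYP-D3(BJ)/def2-SVP in the gas phase goes with the longer N4-C7 distance at the transition state.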